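`c1coc([S@@:7]([CH2:1][CH:8]=[CH2:9])=[O:5])n1>>c1coc([S:7][O:5][CH2:9][CH:8]=[CH2:1])n1`

`COC(=O)c1ccc([S@:7]([CH2:1][CH:8]=[CH2:9])=[O:5])cc1>>COC(=O)c1ccc([S:7][O:5][CH2:9][CH:8]=[CH2:1])cc1`

The two reactions shown share their class: either one, taken from left to right as drawn, is a [2,3]-sigmatropic rearrangement of an allylic sulfoxide or selenoxide (the Mislow-Evans type).

Both reactions share one reacting core. On each left-hand side stands an allylic sulfoxide: sulfur S7 carries the doubly bonded oxygen O5 and an allyl chain attached through the methylene carbon C1, with C8 and the terminal carbon C9 joined by a double bond. On each right-hand side stands an open chain in which O5 links S7 to C9, and C1 is now the terminal alkene carbon. The right-hand side has one bond that the left-hand side lacks: C9-O5 forms. One bond is gone: C1-S7 breaks. Within the chain, C8-C1 rises to a double bond and C9-C8 drops to a single bond, and S7-O5 also drops to a single bond.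

The one changed group is the ring bonded to S7. In the oxazol-2-yl member it is a five-membered ring holding oxygen and nitrogen, joined to S7 through the ring carbon between those two heteroatoms. In the 4-(methoxycarbonyl)phenyl member it is a six-membered carbon ring, with the ester group on the ring carbon opposite the one joined to S7. On both sides of each reaction the ring stands directly on S7, an atom whose bonds change; the ester group lies further off.

Which member has the lower, that is the more negative, reaction energy is said only for differences above 1.0 kcal/mol; one definition serves both members: right-hand side less left-hand side, taken between the reactant and the product, each at its lowest located minimum; structures are not part of the comparison: reactants and products are those of B3LYP-D3(BJ)/def2-SVP, and so are the harmonic frequencies; neither the level nor the medium changes: each number is a reaction energy at B3LYP-D3(BJ)/def2-SVP in the gas phase; the conditions behind a free energy are an ideal gas at 1 atm for each molecule, and 298.15 K.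

The reaction energies in electronic energy are -13.6 kcal/mol (the oxazol-2-yl member) and -10.7 kcal/mol (the 4-(methoxycarbonyl)phenyl member); the two differ by 2.9 kcal/mol, with the oxazol-2-yl member the lower.

In free energy, -13.4 kcal/mol is computed as the reaction energy of the oxazol-2-yl member, -10.1 kcal/mol as that of the 4-(methoxycarbonyl)phenyl member; the difference comes to 3.3 kcal/mol, and the lower value belongs to the oxazol-2-yl member.

The difference, the 4-(methoxycarbonyl)phenyl member's reaction energy less the oxazol-2-yl member's, is itself a reaction energy: that of a formal exchange, the 4-(methoxycarbonyl)phenyl member's reaction run forwards and the oxazol-2-yl member's run backwards.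

The step from electronic energy to free energy changes the reaction energy of the oxazol-2-yl member by +0.2 kcal/mol and that of the 4-(methoxycarbonyl)phenyl member by +0.6 kcal/mol; the difference was +2.9 kcal/mol and becomes +3.3 kcal/mol: a change of 0.4 kcal/mol.

From 59 reactions of this class 66 pairs were formed and counted: by size, reaction energies shift by 0.5 kcal/mol in the median and differences change by 0.5 kcal/mol; eight in ten differences change by no more than 0.9 kcal/mol; ranking is possible in electronic energy for 39 pairs: in free energy the ranking comes out the same in 33, opposite in none, too close to call in 6; the pairs counted for the class include this pair.

For a pair of the class that was not counted, no correction is applied: the difference in electronic energy is taken over in free energy, and eight times out of ten that misses by 0.9 kcal/mol or less; the lower member stays the lower in 33 of 39 pairs that can be ranked; here the difference is no steadier than a single reaction energy, whose median shift is 0.5 kcal/mol against 0.5 kcal/mol; the 0.9 kcal/mol reflects how the differences scatter, not how accurate the harmonic treatment is.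

Held against that rule, this pair's difference changes by 0.4 kcal/mol, within the rule's 0.9 kcal/mol; in electronic energy as in free energy, the lower reaction energy belongs to the oxazol-2-yl member.

How often such an estimate holds was counted on some computed cases of the class; for further cases it may hold less often.

A basis as small as def2-SVP describes oxidised sulfur poorly. On the same geometries the more reliable ωB97M-V/def2-TZVP gives electronic reaction energies of -3.2 kcal/mol for the oxazol-2-yl member and 0.0 kcal/mol for the 4-(methoxycarbonyl)phenyl member. In solution an allylic sulfoxide is as a rule more stable than its sulfenate, so that rearrangement usually runs slightly uphill.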